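One bond has to be made and one has to be broken in `C[C:3](=[O:5])[N:2](C)[Si:1](C)(C)c1ccco1>>C/[C:3]([O:5][Si:1](C)(C)c1ccco1)=[N:2]\C`: Si1-O5 forms and Si1-N2 breaks. As drawn, from left to right, this step is a 1,3-shift of a silyl group from nitrogen to oxygen. What is the starting molecule? It is an amide of acetic acid: C3 carries a methyl group, is double-bonded to O5 and is singly bonded to N2. What else sits on N2? A methyl group and the silicon atom Si1. And what does Si1 carry? Two methyl groups and a furan ring, joined through the ring carbon next to the ring oxygen, with N2 as its fourth neighbour. Note where the two ends of the shift lie: N2 and O5 are both attached to C3, and Si1 starts on one and ends on the other. What is new in the product? Si1 now sits on O5, C3-O5 drops to a single bond, and N2-C3 rises to a double bond. N2 now bears its methyl group and that double bond, and O5 links C3 to Si1.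

Electronic energies in the gas phase, barriers from the reactant at its lowest located minimum; both levels on geometries from B3LYP-D3(BJ)/def2-SVP. -0.3 kcal/mol: by so much this step's barrier moves from B3LYP-D3(BJ)/def2-SVP, 17.1 kcal/mol, to B3LYP-D3(BJ)/def2-TZVP, 16.8 kcal/mol. For that change the class's median is -0.5 kcal/mol over 185 steps computed alike; eight of ten lie between -0.9 kcal/mol and -0.2 kcal/mol; this step lies inside that span. In eight of ten or more of these steps the class's median, added to the barrier at B3LYP-D3(BJ)/def2-SVP, gave the barrier at B3LYP-D3(BJ)/def2-TZVP to within 0.4 kcal/mol: on a next step of the class computed alike allow for that much. With nothing added this step's barriers at B3LYP-D3(BJ)/def2-SVP and at B3LYP-D3(BJ)/def2-TZVP lie 0.3 kcal/mol apart; with the median added the sum reads 16.6 kcal/mol and misses by 0.2 kcal/mol: within the allowance. This step is itself among the 185 steps counted.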